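The question is how far along its path the saddle point of the step `CS(=O)(=O)[N:4]=[N+:8]=[N-:2].Brc1ccc(C[C:5]#[CH:1])cc1>>CS(=O)(=O)[n:4]1[n:8][n:2][cH:1][c:5]1Cc1ccc(Br)cc1` lies, and where that stands among the steps of its class.

Two bonds have to be made, N4-C5 and N2-C1, and no bond has to be broken outright. N8-N2 and C5-C1 remain bonds between the same atoms, but each starts as a drawn multiple bond of a starting molecule and ends as a bond of the new ring. As drawn, from left to right, this step is a 1,3-dipolar cycloaddition of an azide to an alkyne.

The azide is `CS(=O)(=O)N=[N+]=[N-]`, methanesulfonyl azide, with the labels `CS(=O)(=O)[N:4]=[N+:8]=[N-:2]`. Its reacting part is a chain of three nitrogen atoms. N4 is the inner end of that chain and carries the sulfonyl group, whose sulfur bears two oxygen atoms and a methyl group. N8 stands in the middle and has the formal positive charge. N2 is the outer end, has the formal negative charge and carries no substituent.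

The alkyne is `C#CCc1ccc(Br)cc1`, with the labels `Brc1ccc(C[C:5]#[CH:1])cc1`. C5-C1 is its triple bond. C1 is the terminal carbon and carries the hydrogen atom. C5 is the inner carbon and carries a methylene group, which joins it to a benzene ring with a bromine atom para to that methylene.

The product is `CS(=O)(=O)n1nncc1Cc1ccc(Br)cc1`, with the labels `CS(=O)(=O)[n:4]1[n:8][n:2][cH:1][c:5]1Cc1ccc(Br)cc1`. Its five-membered ring runs through N4, N8, N2, C1 and C5 and closes with the new bond N4-C5. The new bond N2-C1 joins the bare end of the azide chain to the terminal carbon of the alkyne. N4-C5 joins the nitrogen with the sulfonyl group to the carbon with the methylene group. In the product the two substituents therefore stand on neighbouring ring atoms, the sulfonyl group on N4 and the bromobenzyl group on C5. C1 keeps its hydrogen atom, and N8 and N2 bear no substituent.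

A bond's progress is the share made of its change in Wiberg bond order from end to end of the path; the energies, electronic, in the gas phase, at B3LYP-D3(BJ)/def2-SVP, count from the complex of the two partners. 19.2 kcal/mol is the barrier, -59.4 kcal/mol the reaction energy. The saddle point has N4-C5 at 2.24 Å (bond order 0.23) and N2-C1 at 2.11 Å (bond order 0.34). At the saddle point the two forming bonds have come 22% of their way on the mean; its class, 145 steps computed alike, has a median of 22%, with eight of ten from 21% to 24%: this step lies at that median. Up to a reaction energy of -66.6 kcal/mol, their median, these steps make up the more downhill half, with saddle points at a median of 21%; the other half at 22%: within a point of each other: in this class the two halves do not part; this step is of the less downhill half. Taken class by class, 87 classes computed alike: the classes' saddle points lie at a median of 27% in the third with the most downhill median reaction energies (-107.9 kcal/mol to -31.5 kcal/mol), 39% in the middle third, 51% in the third at the uphill end (-9.5 kcal/mol to +39.7 kcal/mol); this step's class, at -66.6 kcal/mol, belongs to the first third; for related steps textbooks know this direction, the more downhill the earlier the saddle point, as the Hammond postulate. Eight of ten or more of the steps of this step's class keep within 2 points of its median; allow for as much on a next step of the class.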